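We begin at the board with what the forecaster could see: the structures, the bonds that change, the level and the medium. It could see no number of the calculation, neither an energy nor a length. Let us write down what it had in front of it, `CO[CH2:2][C@@H:5](C)[O:3][CH:8]=[O:7]>>CO/[CH:2]=[CH:5]\C.[O:3]=[CH:8][OH:7]`.

We read the left side slowly. C5 carries a methyl group and the ester oxygen O3. O3 is joined to C8, and C8 bears the carbonyl oxygen O7. Next door to C5 sits C2, with a methoxy group and the hydrogen H2. On the right stand an enol ether and formic acid. As drawn, H2-O7 forms, while H2-C2 and C5-O3 break. In the same drawing, C2-C5 rises to a double bond, O3-C8 rises to a double bond and C8-O7 drops to a single bond. We walk the loop with a finger, from H2 through C2, C5, O3, C8 and O7, and the reacting atoms close a ring of six atoms.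

As drawn, from left to right, this step is an ester pyrolysis (syn elimination of an acid from a carboxylic or carbonic ester).

Now we follow the forecaster's reasoning toward a barrier. It thought that the secondary center C5 would tolerate a partial positive charge better than an unbranched carbon. The forecaster argued that the methoxy oxygen on C2 should pull electron density and ease the passage of H2 as a proton toward O7. It expected the growing C2-C5 double bond to conjugate with the methoxy lone pair. It reasoned that the methoxy oxygen should offer little direct help to the positive character at C5. The forecaster concluded that the barrier should lie noticeably under that of the plainest formate.

The forecaster then turned to the geometry. It pictured H2 in transit between C2 and O7. It expected the stretch in C5-O3 to exceed that in H2-C2. The forecaster judged that bond breaking and bond making should both be under way and neither complete. It concluded that the transition state should be central.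

Now we turn to the calculation. The level is ωB97M-V/def2-TZVP//B3LYP-D3(BJ)/def2-SVP in the gas phase and the energies are given in electronic energy, unless something else is named; a barrier is counted from the reactant at its lowest located minimum.

We start with the balance of the whole step. The calculation gives a reaction energy in electronic energy between the separate, relaxed molecules of the two sides at ωB97M-V/def2-TZVP//B3LYP-D3(BJ)/def2-SVP in the gas phase that comes to 16.0 kcal/mol. And how high is the pass between the two sides? On the geometries optimised at B3LYP-D3(BJ)/def2-SVP, the saddle point's and those of the minima on both sides, the barrier in electronic energy above the reactant at its lowest located minimum in the gas phase comes to 47.0 kcal/mol at B3LYP-D3(BJ)/def2-SVP, 58.7 kcal/mol at M06-2X/6-31G(d), 54.7 kcal/mol at M06-2X/def2-TZVP, 48.4 kcal/mol at PBE0-D3(BJ)/def2-TZVP and 51.7 kcal/mol at ωB97M-V/def2-TZVP. The blind forecast of 44.0 kcal/mol for the barrier in electronic energy above the reactant at its lowest located minimum at ωB97M-V/def2-TZVP//B3LYP-D3(BJ)/def2-SVP in the gas phase lies 7.7 kcal/mol under the calculated value.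

Let us go back to the hydrogen and look at the saddle point bond by bond. The product end of the path has H2-O7 measuring 0.99 Å at the product end of the path, and the saddle point has H2-O7 measuring 1.37 Å at the transition state. On the other side of H2, the reactant has H2-C2 measuring 1.11 Å at the reactant end of the path, and the optimised saddle point has H2-C2 measuring 1.28 Å at the transition state. The forecast of 1.38 Å for H2-C2 is 0.10 Å longer than the calculated value and counts as a hit.

The carbon-oxygen bond comes next on the board. We go from C5-O3 measuring 1.45 Å at the reactant end of the path to C5-O3 measuring 2.14 Å at the transition state. The forecast of 2.05 Å for C5-O3 is 0.09 Å shorter than the calculated value and counts as a hit. One angle ties the two breaking bonds to each other, and the saddle point shows an angle H2-C2-C5-O3 of -14° at the transition state.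

Now we want a common yardstick for the bonds. The bond orders are of Wiberg's kind, in the IAO basis and the charges are IAO charges, at B3LYP-D3(BJ)/def2-SVP. Around the hydrogen and the breaking carbon-oxygen bond we write down H2-O7 with a bond order of 0.31 at the transition state, H2-C2 with a bond order of 0.52 and C5-O3 with a bond order of 0.27. The remaining ring bonds stand at C2-C5 with a bond order of 1.30, O3-C8 with a bond order of 1.51 and C8-O7 with a bond order of 1.43. The bond order of C5-O3 at the transition state, 0.27, is smaller than that of H2-C2, 0.52.

What about the oxygen that is letting go of C5? O3 carries -0.33 e on O3 at the reactant end of the path, and at the saddle point it carries -0.49 e on O3 at the transition state.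

Next we ask what moves along the reaction coordinate. The saddle point has a single imaginary frequency of 1114i cm-1. Of the stretching of the three forming and breaking bonds in the imaginary mode, H2-O7 makes up 52%. Of the stretching of the three forming and breaking bonds in the imaginary mode, H2-C2 makes up 46%. And the carbon-oxygen bond? Of the stretching of the three forming and breaking bonds in the imaginary mode, C5-O3 makes up 2%.

How far has each bond come, then? H2-O7 has made 40% of its change in bond order at the transition state. H2-C2 has made 46% of its change in bond order. C5-O3 has made 69% of its change in bond order. At the transition state, H2-C2 is less advanced than C5-O3. Along the path the bonds change in one stage. The three forming and breaking bonds have made 52% of their change in bond order on average at the transition state. The blind forecast that the transition state would be central holds: this is a central transition state.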